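`Cn1c(=O)c(C(=O)NC[CH2:2][C:6](=O)[N:5]2[CH2:3][CH2:1][N:7](C(F)(F)F)[CH2:4][CH2:8]2)c(O)c2ccccc21`

On N5 sits the acyl carbon C6, and on N7 sits a trifluoromethyl group; these two substituents stand at opposite corners of the ring in this molecule: `Cn1c(=O)c(C(=O)NC[CH2:2][C:6](=O)[N:5]2[CH2:3][CH2:1][N:7](C(F)(F)F)[CH2:4][CH2:8]2)c(O)c2ccccc21`. OrbMol v2 (a neural network potential) supplied both energies and geometries. The carbonyl oxygen on C6 lies beside the ring, and C2 carries the chain onward through a further methylene to a secondary amide. That amide joins a hydroxyquinolinone bicycle at the far end, which bears a methyl group on its ring nitrogen and a carbonyl beside that nitrogen. These distant atoms stand outside the moving part. The ring itself runs C3-C1-N7-C4-C8-N5, with four methylene carbons and two nitrogens; C3 and C8 flank N5, while C1 and C4 flank N7. All three fluorines sit on the single carbon bonded to N7. The motion is a piperazine ring leaving its chair. The drawing fixes the connections and leaves the shape open. Which form does the ring reach at the end of the step, and how far does it pucker on the way? Does N7 keep its pyramid at the top, with the trifluoromethyl group attached? Does the amide unit about C6-N5 stay flat while the ring moves? What does the step cost? The three points along the path answer these in turn. The two minima are a chair and a boat-like form. The ring's puckering amplitude goes from 0.53 Å in the chair to 0.54 Å at the top and to 0.71 Å in the boat-like form. The angle sum at N7 reads 344° at the top, against about 345° in the chair and about 345° in the boat-like form. The departure from flat about C6-N5 measures about 5° at the top. Barriers start from the starting minimum, in gas-phase electronic energy, except where stated. The step carries a barrier of 7.0 kcal/mol in electronic energy. The path was followed from one starting conformer. The ascent is assigned 7.2 kcal/mol as the free energy of activation at 298 K (low modes after Grimme). The boat-like form is guarded by a return barrier of 4.0 kcal/mol in electronic energy. The step ends 3.0 kcal/mol above its start in electronic energy. The potential imitates ωB97M-V in def2-TZVPD. The free energy of the step at 298 K comes to 2.7 kcal/mol. The step ends short of the opposite chair, which was not calculated.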